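In `C/[N+:4]([CH2-:1])=[CH:7]/C#N.CO[CH:3]=[CH2:8]>>CO[C@H:3]1[CH2:1][N:4](C)[C@@H:7](C#N)[CH2:8]1`, a cyano group sits on C7 and a methyl group on N4 of the ylide, and a methoxy group sits on C3 of the alkene. As drawn, from left to right, this step is a 1,3-dipolar cycloaddition of an azomethine ylide to an alkene. The ylide `[CH2-:1]/[N+:4](C)=[CH:7]\C#N` is drawn with a formal positive charge on N4 and a formal negative charge on C1, a methylene carbon bonded to N4. C7, at the other end of the ylide, carries one hydrogen and stands double-bonded to N4. The alkene `[CH2:8]=[CH:3]OC` has two unlike ends: C3 bears the methoxy group and one hydrogen, while C8 is a methylene end. Two bonds form, C7-C8 and C1-C3, each joining an end of the ylide to an end of the alkene. C8-C3 and N4-C7 each drop to a single bond. The product `CO[C@@H:3]1[CH2:8][C@H:7](C#N)[N:4](C)[CH2:1]1` is a neutral five-membered ring of C3, C1, N4, C7 and C8, in which C3 and C7 are stereocentres. The transition state of the step is exo, with the methoxy group as the reference group on the alkene. Every barrier here is an electronic energy at B3LYP-D3(BJ)/def2-SVP; a barrier is counted from the separated molecules; no structure was relaxed in a solvent model: each such model acts on the gas-phase geometries as they are. For this step a barrier of 3.5 kcal/mol in the gas phase stands beside one of 7.0 kcal/mol in a conductor-like polarizable continuum model of acetonitrile, a shift of +3.5 kcal/mol with the change of medium. Across the 112 steps counted in this class, this change of medium moves the barrier by +2.4 kcal/mol in the median; +1.7 kcal/mol to +3.5 kcal/mol covers eight of ten steps; this step, itself counted, lies at the upper edge of that span. Should a further step of the class come up, the barrier in the gas phase plus 2.4 kcal/mol serves as the estimate of the one in the conductor-like model of acetonitrile; the margin on that is 1.1 kcal/mol, the farthest that the span runs from its median; the margin is on the shift alone, not on how true the continuum model is. This step's barrier by the rule is 3.5 kcal/mol plus 2.4 kcal/mol, which is 5.9 kcal/mol; computed in the conductor-like model of acetonitrile, the barrier is 7.0 kcal/mol, so that 1.1 kcal/mol lies between the two, inside the margin; had nothing been added, 3.5 kcal/mol would lie between the two.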